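What sits on this ring? In `C[C@@H:3]1[CH:1]=[C:4](C[Si](C)(C)C)[CH2:7][C:2]1=[O:8]` five carbons form the ring. C2 carries the carbonyl oxygen O8, and C3, bonded to C2, carries a methyl group. C7, also bonded to C2, is a plain methylene. C4, bonded to C7, carries the trimethylsilylmethyl group and is drawn double to C1, and C1 closes the ring back to C3.

The step as drawn is `C[Si](C)(C)C[C:4]1=[CH:1][C@@H:3](C)[C:2](=[O:8])[CH2:7]1>>C[Si](C)(C)C[C:4](/[CH:1]=[CH:3]\C)=[CH2:7].[C-:2]#[O+:8]`.

The step drawn here, read from left to right, is a cheletropic loss of carbon monoxide from a cyclic ketone to a diene.

What has to change can be read from the two sides. Two bonds break, C3-C2 and C7-C2, and C2 leaves with O8 as carbon monoxide. C3-C1 rises to a double bond, C4-C7 rises to a double bond, C2-O8 rises to a triple bond, and C1-C4 drops to a single bond.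

The saddle point and the minima on both sides were optimised at B3LYP-D3(BJ)/def2-SVP, and every other level named below is a single point on those structures. Two questions are open. How high does the saddle point lie above the ketone? And how much of that number belongs to the level used?

Unless something else is named, an energy here is an electronic energy at B3LYP-D3(BJ)/def2-SVP in the gas phase, and a barrier is counted from the reactant at its lowest located minimum.

For this step the calculation arrives at a 55.4 kcal/mol barrier in electronic energy above the reactant at its lowest located minimum at B3LYP-D3(BJ)/def2-SVP in the gas phase. What do the single points make of the same structures? The first of them brings a 56.7 kcal/mol barrier in electronic energy above the reactant at its lowest located minimum at B3LYP/6-31G(d)//B3LYP-D3(BJ)/def2-SVP in the gas phase. The next one yields a 59.6 kcal/mol barrier in electronic energy above the reactant at its lowest located minimum at ωB97M-V/def2-TZVP//B3LYP-D3(BJ)/def2-SVP in the gas phase. A third single point comes out with a 62.0 kcal/mol barrier in electronic energy above the reactant at its lowest located minimum at ωB97X-D/6-311+G(d,p)//B3LYP-D3(BJ)/def2-SVP in the gas phase. The last of them gives the step a 61.8 kcal/mol barrier in electronic energy above the reactant at its lowest located minimum at ωB97X-D/def2-TZVP//B3LYP-D3(BJ)/def2-SVP in the gas phase.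

And the two ends of the step, the ketone on one side, the diene and carbon monoxide on the other? The geometry's own level returns a reaction energy in electronic energy between the separate, relaxed molecules of the two sides at B3LYP-D3(BJ)/def2-SVP in the gas phase that comes to 32.7 kcal/mol. The first single point has a reaction energy in electronic energy between the separate, relaxed molecules of the two sides at B3LYP/6-31G(d)//B3LYP-D3(BJ)/def2-SVP in the gas phase that comes to 28.8 kcal/mol. Next stands a reaction energy in electronic energy between the separate, relaxed molecules of the two sides at ωB97M-V/def2-TZVP//B3LYP-D3(BJ)/def2-SVP in the gas phase that comes to 27.7 kcal/mol. The third brings a reaction energy in electronic energy between the separate, relaxed molecules of the two sides at ωB97X-D/6-311+G(d,p)//B3LYP-D3(BJ)/def2-SVP in the gas phase that comes to 31.4 kcal/mol. The last shows a reaction energy in electronic energy between the separate, relaxed molecules of the two sides at ωB97X-D/def2-TZVP//B3LYP-D3(BJ)/def2-SVP in the gas phase that comes to 30.3 kcal/mol.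

How far, then, does each barrier stand from the one at the geometry's own level? Taking the levels in the same order, going from B3LYP-D3(BJ)/def2-SVP to B3LYP/6-31G(d)//B3LYP-D3(BJ)/def2-SVP, in electronic energy in the gas phase, raises the barrier, counted from the reactant at its lowest located minimum, by 1.2 kcal/mol. Next, going from B3LYP-D3(BJ)/def2-SVP to ωB97M-V/def2-TZVP//B3LYP-D3(BJ)/def2-SVP, in electronic energy in the gas phase, raises the barrier, counted from the reactant at its lowest located minimum, by 4.2 kcal/mol. For the third single point, going from B3LYP-D3(BJ)/def2-SVP to ωB97X-D/6-311+G(d,p)//B3LYP-D3(BJ)/def2-SVP, in electronic energy in the gas phase, raises the barrier, counted from the reactant at its lowest located minimum, by 6.6 kcal/mol. Finally, going from B3LYP-D3(BJ)/def2-SVP to ωB97X-D/def2-TZVP//B3LYP-D3(BJ)/def2-SVP, in electronic energy in the gas phase, raises the barrier, counted from the reactant at its lowest located minimum, by 6.4 kcal/mol.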